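`CC(=O)O/C(C)=[C:6]1/[CH2:5][C:3](=O)[O:1]1>>CC(=O)OC(C)=[C:6]=[CH2:5].O=[C:3]=[O:1]`

`C/C(OC(C)C)=[C:6]1\[CH2:5][C:3](=O)[O:1]1>>CC(OC(C)C)=[C:6]=[CH2:5].O=[C:3]=[O:1]`

As drawn, from left to right, either reaction is a loss of carbon dioxide from a 4-alkylidene beta-lactone to an allene.

Both reactants share one core: a four-membered lactone ring bearing an exocyclic double bond. The ring is built from O1, C3, C5 and C6: C3 is the carbonyl carbon, bonded to O1 and to the methylene carbon C5, and O1 closes the ring on C6. C6 carries the exocyclic double bond to a carbon that bears a methyl group and an oxygen-linked substituent. In both reactions C5-C3 breaks and O1-C6 breaks, and the ring opens into two fragments. C5-C6 rises to a double bond, and C3-O1 rises to a double bond. The one group that is changed is the oxygen-linked substituent: an acetoxy group in the acetoxy member, an isopropoxy group in the isopropoxy member. It stands on the exocyclic alkene carbon, next to the reacting atom C6, and no bond to that alkene carbon forms or breaks. C3, its carbonyl oxygen and O1 leave as carbon dioxide. C5, C6 and the substituted carbon make up the allene, with C5 as its methylene end and C6 as its middle carbon.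

Both members' barriers are counted from the reactant at its lowest located minimum; both levels use one set of geometries, optimised at B3LYP-D3(BJ)/def2-SVP; the numbers compared are electronic energies in the gas phase; gaps of 1.0 kcal/mol or less are left uncalled.

The barriers at B3LYP-D3(BJ)/def2-SVP are 48.5 kcal/mol for the acetoxy member and 47.0 kcal/mol for the isopropoxy member; the gap is 1.5 kcal/mol, and the lower barrier is the isopropoxy member's.

At B3LYP-D3(BJ)/def2-TZVP, the acetoxy member has a barrier of 46.0 kcal/mol and the isopropoxy member one of 43.9 kcal/mol: the two lie 2.1 kcal/mol apart, and the isopropoxy member has the lower barrier.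

Between B3LYP-D3(BJ)/def2-SVP and B3LYP-D3(BJ)/def2-TZVP the two barriers move by -2.5 kcal/mol (the acetoxy member) and -3.1 kcal/mol (the isopropoxy member); the gap between the two, counted as the isopropoxy member's barrier less the acetoxy member's, changes from -1.5 kcal/mol to -2.1 kcal/mol, by 0.6 kcal/mol.

Over 59 counted pairs, made of 50 reactions of this class, a gap moves by 0.3 kcal/mol in the median where a barrier moves by 3.5 kcal/mol (sizes alone), and by 0.9 kcal/mol or less in eight pairs of ten; of the 42 pairs with a called gap at B3LYP-D3(BJ)/def2-SVP the order is the same at B3LYP-D3(BJ)/def2-TZVP for 39, the other way round for none and too close to call for 3; the class's count takes in this pair too.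

As for a further pair of this class, the gap at B3LYP-D3(BJ)/def2-SVP stands for the gap at B3LYP-D3(BJ)/def2-TZVP, give or take 0.9 kcal/mol in eight cases of ten; a single barrier is another matter: its median move, 3.5 kcal/mol, is at least twice the gap's, 0.3 kcal/mol; what is counted is what the change of level does to a pair's gap, not the error of either level.

This pair's own move of the gap, 0.6 kcal/mol, lies within the 0.9 kcal/mol that covers eight cases of ten; the pair's order holds: the isopropoxy member has the lower barrier at B3LYP-D3(BJ)/def2-SVP and at B3LYP-D3(BJ)/def2-TZVP.

How often such an estimate holds was counted on some computed cases of the class; for further cases it may hold less often.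

With the geometries unchanged, a better level, ωB97M-V/def2-TZVP, gives barriers of 52.9 kcal/mol for the acetoxy member and 51.9 kcal/mol for the isopropoxy member. By those values the two barriers are too close to rank.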